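Begin with the groups next to the metal, and read them off the step itself: `[Pd:1]([Cl:2])([C@H:3](C(=O)OC)[CH2:6]c1c(cccc1)NN1C([C@@H]2[C@@H](CCCC2)C1=O)=O)<-[P:5](C1CCCCC1)(c1ccccc1-c1c(cccc1OC)OC)C1CCCCC1>>[PdH:1]<-1(<-[P:5](C2CCCCC2)(C2CCCCC2)c2c(-c3c(OC)cccc3OC)cccc2)([Cl:2])<-[CH:3](C(=O)OC)=[CH:6]1c1ccccc1NN1C(=O)[C@H]2CCCC[C@H]2C1=O`

At the start Pd1 carries a dimethoxybiphenylyl dicyclohexylphosphine and chloride. The remaining neighbour is C3, which bears an ester and is bonded to C6, and C6 bears a benzene ring whose adjacent ring carbon carries a hydrazine link to an imide ring fused to a cyclohexane ring. The structures and energies were obtained with a neural network potential, OrbMol v2. What is going on at this centre? What happens here is the loss of a beta hydrogen from a palladium alkyl to the metal. As drawn, Pd1-H6 forms, and C6-H6 breaks; C6 joins Pd1 as part of the bound alkene. At the start H6 and C6 are held by Pd1 in an agostic contact that is not drawn. On Pd1, C3 lies opposite P5 at the start and the former H6 opposite Cl2 at the end, and no rearranged form was computed.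

The forecaster had a note on the starting form, the drawing and the kind of step, and no number. It reasoned that the agostic contact already stretched C6-H6 and pre-organised the metal, so little beyond a slide of H6 onto Pd1 was needed and the barrier looked small. It judged that the phosphine stayed on throughout, pushing toward a compact palladium, and that chloride opposite the agostic site suited a growing hydride. The ester on C3 seemed to make giving up that carbon-metal bond a little costly, yet C3 opposite the phosphine looked strained, and that strain was relieved as the bond turned into a side-on contact. With the new alkene conjugated to the arene on one side and the ester on the other, it took the alkene for a good acceptor of electrons from palladium and placed the end only slightly uphill. From that near balance it drew a saddle fairly central but leaning toward the product, with Pd1-H6 almost formed and C6-H6 well stretched.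

Turn now to what the calculation found, energies first. OrbMol v2 was fitted to ωB97M-V/def2-TZVPD, and a small network trained at that level on similar steps corrected the electronic energies. The electronic energies contain no zero-point energy, while a hydrogen moves in this step. Counting starts at the starting form, with gas-phase electronic energy. The step has a barrier of 3.8 kcal/mol. The path began from a single initial conformer. How did the forecast fare? On the barrier the forecaster offered 5.5 kcal/mol, which is 1.7 kcal/mol too high. Where does the step end? Counted from the start, the final form is 2.1 kcal/mol higher. The guess for the end minus the start, 3.0 kcal/mol, ended up 0.9 kcal/mol too high. In one direction, forward or back, the barrier is near the error of the method.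

How far does the hydrogen travel? C6-H6 is 1.20 Å in the first minimum and 1.69 Å in the transition state. The guess for C6-H6 at the transition state, 1.50 Å, lay 0.19 Å too short. And the metal's hold on it? At the transition state Pd1-H6 is 1.55 Å, in the second minimum 1.52 Å. The guess of 1.60 Å for Pd1-H6 in the transition structure was 0.05 Å too long. Follow the frame around the metal next. In the first minimum Pd1-C6 is 2.30 Å, at the saddle point 2.24 Å. Pd1-C3 is 2.03 Å in the first minimum, 2.13 Å in the transition state and 2.23 Å in the second minimum. In the first minimum C3-C6 is 1.49 Å, at the transition state 1.41 Å, in the second minimum 1.37 Å. Pd1-P5 stands at 2.32 Å in the transition structure, against 2.38 Å in the first minimum and 2.28 Å in the second minimum. Pd1-Cl2 reads 2.38 Å at the saddle, against 2.32 Å in the first minimum and 2.42 Å in the second minimum. Where does the alkene leave its groups? The bound alkene ends with its two groups on one side of the double bond.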